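One bond has to be made and one has to be broken in `C[SiH2:2][CH2:1]/[CH:4]=[CH:7]/C1CCC1>>C[SiH2:2][C@@H:7](C1CCC1)[CH:4]=[CH2:1]`: Si2-C7 forms and Si2-C1 breaks. As drawn, from left to right, this step is a 1,3-silyl shift of an allylsilane. Read the drawing from the silicon. Si2 carries a methyl group and two hydrogens, and it starts on C1, a methylene carbon joined to C4. C4 is double-bonded to C7, and C7 carries a ring of four carbons. On the right of the arrow, Si2 sits on C7 and C1 is the end carbon of an alkene. C1-C4 rises to a double bond and C4-C7 drops to a single bond. The ring of four carbons comes through as drawn, and C7 now bears four different groups.

As a bench chemist, I have two plain questions about this move. How high is the climb for the silicon to get from one end of the three-carbon chain to the other? And how far does that number differ from one level to the next, for this one saddle point?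

The saddle point and the minima on both sides were optimised at B3LYP-D3(BJ)/def2-SVP in gas phase. Every other level here is a single point on those geometries: the structures stay as they are, and only the energy is taken again. Unless something else is named, barriers are counted from the reactant at its lowest located minimum and given in electronic energy, in the gas phase, at B3LYP-D3(BJ)/def2-SVP.

Take the single points one at a time, starting on a basis set that differs from the one used for the geometries. In electronic energy in the gas phase, the change from B3LYP-D3(BJ)/def2-SVP to B3LYP/6-31G(d)//B3LYP-D3(BJ)/def2-SVP raises the barrier, counted from the reactant at its lowest located minimum, by 1.8 kcal/mol (this shift includes the effect of dropping the dispersion correction). On that same basis set, in electronic energy in the gas phase, the change from B3LYP-D3(BJ)/def2-SVP to B3LYP-D3(BJ)/6-31G(d)//B3LYP-D3(BJ)/def2-SVP moves the barrier, counted from the reactant at its lowest located minimum, by 0.2 kcal/mol: the two values count as about the same. Moving to another basis set, in electronic energy in the gas phase, the change from B3LYP-D3(BJ)/def2-SVP to B3LYP-D3(BJ)/def2-TZVP//B3LYP-D3(BJ)/def2-SVP lowers the barrier, counted from the reactant at its lowest located minimum, by 1.2 kcal/mol. Back on the basis set of the opening pair, in electronic energy in the gas phase, the change from B3LYP-D3(BJ)/def2-SVP to M06-2X/6-31G(d)//B3LYP-D3(BJ)/def2-SVP lowers the barrier, counted from the reactant at its lowest located minimum, by 1.6 kcal/mol. Finally, on the basis set of the geometries themselves, in electronic energy in the gas phase, the change from B3LYP-D3(BJ)/def2-SVP to PBE0-D3(BJ)/def2-SVP//B3LYP-D3(BJ)/def2-SVP lowers the barrier, counted from the reactant at its lowest located minimum, by 2.7 kcal/mol.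

Now the barriers themselves, in that same order, with the geometry's own level at the head. On the geometries optimised at B3LYP-D3(BJ)/def2-SVP, the saddle point's and those of the minima on both sides, the barrier in electronic energy above the reactant at its lowest located minimum in the gas phase comes to 52.2 kcal/mol at B3LYP-D3(BJ)/def2-SVP, 54.0 kcal/mol at B3LYP/6-31G(d), 52.0 kcal/mol at B3LYP-D3(BJ)/6-31G(d), 51.0 kcal/mol at B3LYP-D3(BJ)/def2-TZVP, 50.6 kcal/mol at M06-2X/6-31G(d) and 49.5 kcal/mol at PBE0-D3(BJ)/def2-SVP.

That leaves the two ends of the step: how far apart do the reactant and the product lie at each level? The geometry's own level has a reaction energy that comes to 3.1 kcal/mol between the reactant and the product, each at its lowest located minimum, in electronic energy at B3LYP-D3(BJ)/def2-SVP in the gas phase. The opening single point has a reaction energy that comes to 5.3 kcal/mol between the reactant and the product, each at its lowest located minimum, in electronic energy at B3LYP/6-31G(d)//B3LYP-D3(BJ)/def2-SVP in the gas phase. Its neighbour on that basis set has a reaction energy that comes to 3.1 kcal/mol between the reactant and the product, each at its lowest located minimum, in electronic energy at B3LYP-D3(BJ)/6-31G(d)//B3LYP-D3(BJ)/def2-SVP in the gas phase. Moving basis set, the calculation has a reaction energy that comes to 3.1 kcal/mol between the reactant and the product, each at its lowest located minimum, in electronic energy at B3LYP-D3(BJ)/def2-TZVP//B3LYP-D3(BJ)/def2-SVP in the gas phase. Then come a reaction energy that comes to 2.7 kcal/mol between the reactant and the product, each at its lowest located minimum, in electronic energy at M06-2X/6-31G(d)//B3LYP-D3(BJ)/def2-SVP in the gas phase and a reaction energy that comes to 3.3 kcal/mol between the reactant and the product, each at its lowest located minimum, in electronic energy at PBE0-D3(BJ)/def2-SVP//B3LYP-D3(BJ)/def2-SVP in the gas phase.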